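The ring of `CC(C)[C:4]1=[C:6](Cl)[C:2](=[O:7])[C:10](=[O:8])[O:1]1` has five atoms: O1, C4, C6, C2 and C10. C6 bears chlorine, and C2 and C10 carry the carbonyl oxygens O7 and O8. The one change lies on C4, which carries an isopropyl group in one member and an acetyl(methyl)amino group in the other, `CC(=O)N(C)[C:4]1=[C:6](Cl)[C:2](=[O:7])[C:10](=[O:8])[O:1]1`. In the step, O1-C10 breaks and C10-C2 breaks. C10 leaves with O8 as carbon monoxide, and the open chain `CC(C)[C:4](=[O:1])[C:6](Cl)=[C:2]=[O:7]` or `CC(=O)N(C)[C:4](=[O:1])[C:6](Cl)=[C:2]=[O:7]` remains. The varied group stands directly on a reacting atom: O1-C4 rises to a double bond and C6-C4 drops to a single bond, while C2-C6 rises to a double bond and C10-O8 to a triple bond.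

The forecaster pictured the reactant ring as a push-pull system fed by O1 and any donor on C4. The forecaster reasoned that a nitrogen on C4 would reinforce this conjugation and stabilize the reactant relative to the transition state. It expected the double bond to migrate away from C4 at the transition state, and that the donor would then lose much of what it was pushing into the ring. The forecaster thought an imide-like arrangement in the product would give the nitrogen little back. An isopropyl group would be only a weak inductive donor, and it should sit comfortably on the ketone carbon of the product. The forecaster concluded that the acetyl(methyl)amino member would have the higher barrier and that the isopropyl member would have the lower one. It also judged that the muted donor strength of the amide nitrogen would limit the gap between them.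

Unless something else is named, an energy here is an electronic energy at ωB97M-V/def2-TZVP on geometries from B3LYP-D3(BJ)/def2-SVP in the gas phase, and a barrier is counted from the reactant at its lowest located minimum. As to the order of the barriers, the blind forecast that the isopropyl member would have the lower barrier does not hold: the barrier in electronic energy above the reactant at its lowest located minimum at ωB97M-V/def2-TZVP//B3LYP-D3(BJ)/def2-SVP in the gas phase for the isopropyl member, 31.0 kcal/mol, is higher than that for the acetyl(methyl)amino member, 26.5 kcal/mol. The blind forecast of 2.0 kcal/mol for the gap by which the isopropyl member would lie below the other, both barriers taken in electronic energy above the reactant at its lowest located minimum at ωB97M-V/def2-TZVP//B3LYP-D3(BJ)/def2-SVP in the gas phase, came out 6.5 kcal/mol too large. In the calculation, the barrier in electronic energy above the reactant at its lowest located minimum at ωB97M-V/def2-TZVP//B3LYP-D3(BJ)/def2-SVP in the gas phase of the acetyl(methyl)amino member lies 4.5 kcal/mol below that of the isopropyl member.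

O1 is a direct neighbour of C4, and the bond to ask about next is O1-C10. The bond orders are of Wiberg's kind, in the IAO basis, at B3LYP-D3(BJ)/def2-SVP. For this bond, the two members are about the same in the O1-C10 distance and the share of its change in bond order that O1-C10 has made, all at the transition state. C10-C2 stands at the other end of C10, with C6 between C2 and the substituted carbon C4. Here, the share of its change in bond order that C10-C2 has made at the transition state of the isopropyl member, 66%, is larger than that at the transition state of the acetyl(methyl)amino member, 59%. In the optimised structures, C10-C2 at the transition state of the isopropyl member, 2.16 Å, is longer than that bond at the transition state of the acetyl(methyl)amino member, 2.06 Å. Within the acetyl(methyl)amino member, O1-C10 is further along than C10-C2 at the transition state of the acetyl(methyl)amino member. The transition state is late in both members.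

For the two sides of the step, the reaction energy in electronic energy between the separate, relaxed molecules of the two sides at ωB97M-V/def2-TZVP//B3LYP-D3(BJ)/def2-SVP in the gas phase for the isopropyl member, 19.0 kcal/mol, is higher than that for the acetyl(methyl)amino member, 13.4 kcal/mol. Beside these figures stands a second pair of barriers: the barrier in electronic energy above the reactant at its lowest located minimum at B3LYP-D3(BJ)/def2-SVP in the gas phase for the isopropyl member, 30.7 kcal/mol, is higher than that for the acetyl(methyl)amino member, 28.3 kcal/mol.

How does the C10-C2 distance at the transition state go with the barrier in this pair?

In this pair the lower barrier in electronic energy above the reactant at its lowest located minimum at ωB97M-V/def2-TZVP//B3LYP-D3(BJ)/def2-SVP in the gas phase goes with the shorter C10-C2 distance at the transition state.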